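`CN(C)/[CH:7]=[CH:1]/[CH:6]=[CH2:2].C/[CH:5]=[CH:3]\[N+](=O)[O-]`

The ring in which the bonds change at the saddle point has six atoms, C7, C1, C6, C2, C3 and C5, and they come from this reaction: `CN(C)/[CH:7]=[CH:1]/[CH:6]=[CH2:2].C/[CH:5]=[CH:3]\[N+](=O)[O-]>>CN(C)[C@H:7]1[CH:1]=[CH:6][CH2:2][C@H:3]([N+](=O)[O-])[C@@H:5]1C`. The step drawn here, read from left to right, is a Diels-Alder reaction. In the first molecule C7 carries the dimethylamino group and C2 is a methylene end; in the second, C3 carries the nitro group and C5 carries a methyl group. Reading the drawing, two bonds form: C2-C3 forms, and C7-C5 forms. Among the bonds already drawn, C2-C6 drops to a single bond, C1-C7 drops to a single bond, C3-C5 drops to a single bond, and C6-C1 rises to a double bond. The transition state is exo, with the nitro group as the reference group. Its geometry and those of the minima on both sides were optimised at B3LYP-D3(BJ)/def2-SVP, and every other level below is a single point on those geometries.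

For anyone planning this reaction, what height of barrier comes out on these geometries? How far apart do the levels lie, and what does each give for the reaction energy?

The level is B3LYP-D3(BJ)/def2-SVP in the gas phase, the energies are given in electronic energy and a barrier is counted from the separated molecules, unless something else is named. On that footing the calculation gives a 12.9 kcal/mol barrier at B3LYP-D3(BJ)/def2-SVP in the gas phase, in electronic energy, above the separated molecules. The whole step comes with a reaction energy of -38.4 kcal/mol at B3LYP-D3(BJ)/def2-SVP in the gas phase, in electronic energy, between the separate, relaxed molecules of the two sides.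

First come the levels that keep the functional of the geometry and change the basis set. With the first of these the calculation finds a 12.6 kcal/mol barrier at B3LYP-D3(BJ)/6-31G(d)//B3LYP-D3(BJ)/def2-SVP in the gas phase, in electronic energy, above the separated molecules, and for the two sides of the step a reaction energy of -39.3 kcal/mol at B3LYP-D3(BJ)/6-31G(d)//B3LYP-D3(BJ)/def2-SVP in the gas phase, in electronic energy, between the separate, relaxed molecules of the two sides. With B3LYP-D3(BJ)/def2-SVP as the reference, B3LYP-D3(BJ)/6-31G(d)//B3LYP-D3(BJ)/def2-SVP moves the barrier, counted from the separated molecules, by no more than 0.3 kcal/mol, in electronic energy in the gas phase: the two values count as about the same. The next basis set brings a 17.9 kcal/mol barrier at B3LYP-D3(BJ)/def2-TZVP//B3LYP-D3(BJ)/def2-SVP in the gas phase, in electronic energy, above the separated molecules, beside a reaction energy of -30.8 kcal/mol at B3LYP-D3(BJ)/def2-TZVP//B3LYP-D3(BJ)/def2-SVP in the gas phase, in electronic energy, between the separate, relaxed molecules of the two sides. With B3LYP-D3(BJ)/def2-SVP as the reference, B3LYP-D3(BJ)/def2-TZVP//B3LYP-D3(BJ)/def2-SVP gives a barrier, counted from the separated molecules, that is 5.0 kcal/mol higher, in electronic energy in the gas phase.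

Then a second functional comes in, again one basis set after another. On the basis set of the geometry's own level it gives a 16.4 kcal/mol barrier at ωB97X-D/def2-SVP//B3LYP-D3(BJ)/def2-SVP in the gas phase, in electronic energy, above the separated molecules, next to a reaction energy of -47.1 kcal/mol at ωB97X-D/def2-SVP//B3LYP-D3(BJ)/def2-SVP in the gas phase, in electronic energy, between the separate, relaxed molecules of the two sides. With B3LYP-D3(BJ)/def2-SVP as the reference, ωB97X-D/def2-SVP//B3LYP-D3(BJ)/def2-SVP gives a barrier, counted from the separated molecules, that is 3.5 kcal/mol higher, in electronic energy in the gas phase. The following level comes out with a 19.1 kcal/mol barrier at ωB97X-D/6-311+G(d,p)//B3LYP-D3(BJ)/def2-SVP in the gas phase, in electronic energy, above the separated molecules and a reaction energy of -43.2 kcal/mol at ωB97X-D/6-311+G(d,p)//B3LYP-D3(BJ)/def2-SVP in the gas phase, in electronic energy, between the separate, relaxed molecules of the two sides. With B3LYP-D3(BJ)/def2-SVP as the reference, ωB97X-D/6-311+G(d,p)//B3LYP-D3(BJ)/def2-SVP gives a barrier, counted from the separated molecules, that is 6.2 kcal/mol higher, in electronic energy in the gas phase. The last level of the set has a 21.3 kcal/mol barrier at ωB97X-D/def2-TZVP//B3LYP-D3(BJ)/def2-SVP in the gas phase, in electronic energy, above the separated molecules and a reaction energy of -40.3 kcal/mol at ωB97X-D/def2-TZVP//B3LYP-D3(BJ)/def2-SVP in the gas phase, in electronic energy, between the separate, relaxed molecules of the two sides. With B3LYP-D3(BJ)/def2-SVP as the reference, ωB97X-D/def2-TZVP//B3LYP-D3(BJ)/def2-SVP gives a barrier, counted from the separated molecules, that is 8.4 kcal/mol higher, in electronic energy in the gas phase.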